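`FC(F)[C:6]#[N+:8][S-:3].COC(=O)O[CH:1]=[C:7](C)C>>COC(=O)O[C@@H:1]1[C:6](C(F)F)=[N:8][S:3][C:7]1(C)C`

`[CH:6]#[N+:8][S-:3].COC(=O)O[CH:1]=[C:7](C)C>>COC(=O)O[C@@H:1]1[CH:6]=[N:8][S:3][C:7]1(C)C`

As drawn, from left to right, either reaction is a 1,3-dipolar cycloaddition of a nitrile sulfide to an alkene.

The single change between the two structures stands on C6: the difluoromethyl member carries a difluoromethyl group at this carbon, the hydrogen member a hydrogen atom. Everything else in the drawings is common to both. One molecule in each reaction is a nitrile sulfide, a chain of C6, N8 and S3 with a triple bond from C6 to N8, a formal positive charge on N8 and a formal negative charge on S3. The other molecule is one and the same alkene in both members: C1 bears a hydrogen atom and the oxygen of a methyl carbonate group, and C7 bears two methyl groups. Two bonds form, C6-C1 and S3-C7, and no bond breaks as drawn. The triple bond C6-N8 becomes a double bond, and C1-C7 drops to a single bond. The varied group sits directly on a reacting atom: C6 gains the new bond to C1, and the group remains attached to C6 in the product. Each product contains a five-membered ring of three carbon atoms, one nitrogen atom and one sulfur atom. The ring atoms in sequence are C1, C6, N8, S3 and C7. C1 is drawn as a stereocentre with the carbonate oxygen on it, and C7 keeps its two methyl groups.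

The two barriers have the same kind of zero: the separated molecules; no lower barrier is named where the two lie within 1.0 kcal/mol; every barrier below is an electronic energy at B3LYP-D3(BJ)/def2-SVP; each structure is the one optimised in the gas phase, with the solvent model added by a single-point calculation.

The difluoromethyl member's barrier stands at 3.1 kcal/mol and the hydrogen member's at 6.6 kcal/mol in the gas phase, a gap of 3.5 kcal/mol with the difluoromethyl member as the lower.

In a conductor-like polarizable continuum model of acetonitrile the barrier is 5.8 kcal/mol for the difluoromethyl member and 10.0 kcal/mol for the hydrogen member; the difluoromethyl member's is the lower by 4.2 kcal/mol.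

Set against the gas phase, the conductor-like model of acetonitrile moves the difluoromethyl member's barrier by +2.7 kcal/mol and the hydrogen member's by +3.4 kcal/mol; the hydrogen member's barrier less the difluoromethyl member's makes a gap of +3.5 kcal/mol before the change and of +4.2 kcal/mol after, a move of 0.7 kcal/mol.

Among 522 counted pairs that 364 reactions of the class form, barriers move by 2.9 kcal/mol in the median, gaps by 0.6 kcal/mol, each taken without its sign; in eight of ten pairs the gap moves by 1.2 kcal/mol at most; of the 284 pairs whose gap is called in the gas phase, the order in the conductor-like model of acetonitrile is the same in 235, the reverse in 1 and too close to call in 48; this pair is one of those counted.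

Turning to a further pair of the class, the gap in the conductor-like model of acetonitrile is usually found within 1.2 kcal/mol of the gap in the gas phase; against a gap's 0.6 kcal/mol, a barrier's own median move is 2.9 kcal/mol: twice as much or more; the 1.2 kcal/mol comes from the spread of the gaps' moves and says nothing of the error of the continuum model.

This pair's gap moves by 0.7 kcal/mol, within the allowance of 1.2 kcal/mol; the order of the two holds, with the difluoromethyl member the lower in the gas phase as in the conductor-like model of acetonitrile.

How often such an estimate holds was counted on some computed cases of the class; for further cases it may hold less often.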